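The bonds to be made and broken carry their labels in the reaction as drawn: `c1(nc2cc(C)ccc2[nH]1)-c1cc[c:5]c(n1)OC[CH:6]=[CH2:1]>>c1(nc2OC[C@@H:6]([c:5]2cc1)[CH2:1])-c1nc2cc(C)ccc2[nH]1`. One bond forms, C6-C5, and no bond is drawn as breaking. C1-C6, the double bond of the allyl group in the reactant, becomes a single bond. What happens here is an attack of an aryl radical on an allyl group that makes a five-membered ring.

In the reactant, C5 is the pyridine ring carbon that bears the unpaired electron, and it stands next to the ring carbon that carries the oxygen. That oxygen is joined through a methylene group to C6, so C5 and C6 belong to one molecule, linked by that chain. The other substituent of the pyridine ring, a methylbenzimidazole group, stands on the carbon next to the ring nitrogen, and none of its bonds changes in the drawing. In the product the unpaired electron stands on C1, a methylene end attached to C6.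

How long is C6-C5 at the saddle point, and how long is C1-C6 there? The computation finds C6-C5 measuring 2.28 Å at the transition state and a C1-C6 distance of 1.35 Å in the transition structure. Set beside these is a C1-C6 distance of 1.32 Å at the reactant end. The closed ring has C6-C5 measuring 1.52 Å at the end of the path and a C1-C6 distance of 1.48 Å at the product end of the path.

What remains open is the height of the barrier and the energy of the product. For the energies, the zero is the starting minimum, in gas-phase electronic energy. Behind the energies and structures stands OrbMol v2, which is a neural network potential. The step has a 3.0 kcal/mol barrier. The ring closure carries a -33.6 kcal/mol reaction energy, between the path's two minima. The path was traced from one starting conformer. The potential approximates ωB97M-V with def2-TZVPD.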